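`CC(C)[C:8]#[N+:7][O-:1].C/[CH:4]=[CH:2]/C=O`

The ring in which the bonds change has five atoms: C8, N7 and O1 from one molecule, C4 and C2 from the other. The three-atom part comes from the nitrile oxide `CC(C)[C:8]#[N+:7][O-:1]`. In this molecule C8 is triply bonded to N7, N7 carries the formal positive charge, and O1, bound to N7, carries the formal negative charge. The remaining substituent on C8 is an isopropyl group, attached through its central carbon. The two-atom part comes from the unsaturated aldehyde `C/[CH:4]=[CH:2]/C=O`, whose carbon-carbon double bond joins C4 and C2. Each of these two carbons bears one hydrogen. C4 also bears the methyl group, and C2 bears the aldehyde group, with the two groups drawn on opposite sides of the double bond.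

Two bonds form between the molecules: C8-C4 forms at one end of the three-atom part, and O1-C2 forms at the other. In the same step, C8-N7 drops to a double bond and C4-C2 drops to a single bond. The reaction passes through a transition state in which the aldehyde's carbonyl group is s-cis to the reacting C4-C2 double bond. Every atom of both molecules is kept, and the formal charges of the nitrile oxide are absent from the drawn product.

That product, `CC(C)[C:8]1=[N:7][O:1][C@@H:2](C=O)[C@@H:4]1C`, is a neutral isoxazoline, a five-membered ring with oxygen and nitrogen as neighbours. Its ring runs from O1 to N7, on to C8, C4 and C2, and back to O1. N7 is doubly bonded to C8, and the isopropyl group stays on C8 as a substituent next to the ring nitrogen. The methyl group stays on C4, now a saturated ring carbon between C8 and C2. The aldehyde group stays on C2, the ring carbon bound to O1, and stands outside the ring. C2 and C4 are both drawn as stereocentres.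

30 reactions that we have computed ourselves make up a card of this reaction's class: each, as drawn, a 1,3-dipolar cycloaddition of a nitrile oxide to an alkene, each with a path that joins its two ends; all of them pair a nitrile oxide with an (E)-1,2-disubstituted alkene, come from parent structures in which the group on the nitrile oxide's carbon and the (E) group across the double bond from the methyl group are varied, and have 9 to 11 non-hydrogen atoms in all. A barrier counts from the separated molecules; all energies are electronic, at ωB97M-V/def2-TZVP//B3LYP-D3(BJ)/def2-SVP in the gas phase. From 8.8 kcal/mol to 14.7 kcal/mol run the middle eight tenths of the card's barriers; the median of all is 11.7 kcal/mol. Tried on its own members, each left out in turn, the median of the others misses the calculated barrier by 2.4 kcal/mol on the mean; 43% of these estimates lie within two kcal/mol. For this reaction the estimate, the median of the other members, is 11.4 kcal/mol. The calculation gives a barrier of 12.5 kcal/mol. This barrier lies inside the span in which eight of ten of the card's barriers lie. The estimate is 1.1 kcal/mol too low; this miss is smaller than the card's mean error, 2.4 kcal/mol. At the saddle point, C8-C4: between 2.12 Å and 2.23 Å in eight of ten of the card's reactions, 2.20 Å by the card's estimate, 2.09 Å in the calculation; O1-C2: between 2.19 Å and 2.61 Å in eight of ten of the card's reactions, 2.38 Å by the card's estimate, 2.40 Å in the calculation. Judged by how far the bond changes have come, the transition state is early.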